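How high is the barrier of the step `C/N=[C:1](\C)[C:4](C)(C)[C-:3]=[NH2+:5]>>C/N=[C:1](\C)[C:3]([NH2:5])=[C:4](C)C`, and how far does that number differ from level to level on the same optimised structures?

C3-C1 forms and C1-C4 breaks. C3-N5 drops to a single bond, and C3-C4 rises to a double bond. In the reactant as drawn, C1 carries a methyl group and the imine nitrogen, which bears a methyl group of its own. C4 carries two methyl groups and stands between C1 and C3, while C3 bears the formal negative charge and N5 the formal positive charge. The product is drawn without formal charges: C1 is now bonded to C3, which also holds the amino group, and C4 keeps its two methyl groups. At the saddle point, three of the four labelled atoms, C1, C3 and C4, form a ring, and C3-N5 lies outside it.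

The saddle point and the minima on both sides were optimised at B3LYP-D3(BJ)/def2-SVP in gas phase. Every other level is a single point on those structures. What barrier does each level give, what reaction energy, and how far does each barrier stand from that of the optimisation?

Barriers are counted from the minimum at the reactant end of the path; unless something else is named they are given in electronic energy, in the gas phase, at B3LYP-D3(BJ)/def2-SVP. The optimised saddle point carries a barrier of 26.6 kcal/mol in electronic energy above the minimum at the reactant end of the path at B3LYP-D3(BJ)/def2-SVP in the gas phase. The level that shares the basis set of the optimisation comes next, with a barrier of 26.0 kcal/mol in electronic energy above the minimum at the reactant end of the path at B3LYP/def2-SVP//B3LYP-D3(BJ)/def2-SVP in the gas phase.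

Two levels remain, and they share a basis set of their own. The first of them gives a barrier of 29.6 kcal/mol in electronic energy above the minimum at the reactant end of the path at M06-2X/def2-TZVP//B3LYP-D3(BJ)/def2-SVP in the gas phase. The second gives a barrier of 31.7 kcal/mol in electronic energy above the minimum at the reactant end of the path at ωB97M-V/def2-TZVP//B3LYP-D3(BJ)/def2-SVP in the gas phase.

Now the other end of the path: what separates the two minima? The optimised structures have a -35.4 kcal/mol reaction energy in electronic energy between the minima at the two ends of the path at B3LYP-D3(BJ)/def2-SVP in the gas phase. Taken in the same order, the first single point comes to a -36.4 kcal/mol reaction energy in electronic energy between the minima at the two ends of the path at B3LYP/def2-SVP//B3LYP-D3(BJ)/def2-SVP in the gas phase. The second stands at a -33.0 kcal/mol reaction energy in electronic energy between the minima at the two ends of the path at M06-2X/def2-TZVP//B3LYP-D3(BJ)/def2-SVP in the gas phase. The third yields a -30.9 kcal/mol reaction energy in electronic energy between the minima at the two ends of the path at ωB97M-V/def2-TZVP//B3LYP-D3(BJ)/def2-SVP in the gas phase.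

What remains is the distance of each barrier from that of the optimisation, again in the same order. For the first single point, going from B3LYP-D3(BJ)/def2-SVP to B3LYP/def2-SVP//B3LYP-D3(BJ)/def2-SVP, in electronic energy in the gas phase, moves the barrier, counted from the minimum at the reactant end of the path, by 0.6 kcal/mol, which counts as about the same. For the second, going from B3LYP-D3(BJ)/def2-SVP to M06-2X/def2-TZVP//B3LYP-D3(BJ)/def2-SVP, in electronic energy in the gas phase, raises the barrier, counted from the minimum at the reactant end of the path, by 3.0 kcal/mol. For the third, going from B3LYP-D3(BJ)/def2-SVP to ωB97M-V/def2-TZVP//B3LYP-D3(BJ)/def2-SVP, in electronic energy in the gas phase, raises the barrier, counted from the minimum at the reactant end of the path, by 5.1 kcal/mol.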